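`C/[N:3]=[C:7](C)/[CH:4]=[C:9](/C)[O:5][C:1](=O)c1cccnc1>>C[N:3](/[C:7](C)=[CH:4]\[C:9](C)=[O:5])[C:1](=O)c1cccnc1`

`C/[N:3]=[C:7](C)/[CH:4]=[C:9](/C)[O:5][C:1](=O)c1ccoc1>>C[N:3](/[C:7](C)=[CH:4]\[C:9](C)=[O:5])[C:1](=O)c1ccoc1`

The two reactions shown share their class: either one, taken from left to right as drawn, is a 1,5-shift of an acyl group from oxygen to nitrogen.

The 3-pyridyl member and the 3-furyl member differ in one group, the ring on C1. In the 3-pyridyl member it is a six-membered ring holding one nitrogen atom, in the 3-furyl member a five-membered ring holding one oxygen atom; in each ring a single carbon lies between the point of attachment and that heteroatom. On the left-hand side of each reaction stands an open chain: C1 carries a carbonyl oxygen and is bonded to O5, O5 to C9, C9 by a double bond to C4, C4 to C7, and C7 by a double bond to N3. On the right-hand side stands an open-chain amide: C1 is bonded to N3, N3 to C7, C7 by a double bond to C4, C4 to C9, and C9 by a double bond to O5, a ketone oxygen. In both reactions the N3-C1 bond forms and the O5-C1 bond breaks. C7-C4 rises to a double bond and C9-O5 rises to a double bond, while N3-C7 drops to a single bond and C4-C9 drops to a single bond. The changed ring is bonded to C1 on both sides, an atom whose bonds change: it stands two bonds from O5 on the left-hand side and two bonds from N3 on the right-hand side.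

Which member has the lower, that is the more negative, reaction energy is said only for differences above 1.0 kcal/mol; either member's reaction energy is a difference between the reactant and the product, each at its lowest located minimum: right-hand side less left-hand side; the four numbers rest on the structures optimised in the gas phase; the reaction energies compared are electronic ones, from the single level B3LYP-D3(BJ)/def2-SVP. The 3-pyridyl member has a reaction energy of -10.1 kcal/mol in the gas phase, the 3-furyl member one of -10.4 kcal/mol: too close to call, the difference being 0.3 kcal/mol. In a conductor-like polarizable continuum model of acetonitrile, -13.8 kcal/mol is computed as the reaction energy of the 3-pyridyl member, -11.6 kcal/mol as that of the 3-furyl member, so that the 3-pyridyl member lies 2.2 kcal/mol lower. The difference, the 3-furyl member's reaction energy less the 3-pyridyl member's, is what a formal exchange would cost or give: the 3-furyl member's reaction forwards together with the 3-pyridyl member's backwards. As the medium changes, the 3-pyridyl member's reaction energy shifts by -3.7 kcal/mol, the 3-furyl member's by -1.2 kcal/mol; that takes the difference from -0.3 kcal/mol to +2.2 kcal/mol: a change of 2.5 kcal/mol. For 169 counted pairs from 148 reactions of the class, signs aside, the median is 2.0 kcal/mol for a reaction energy's shift and 1.1 kcal/mol for a difference's change, and 2.2 kcal/mol bounds the change in eight pairs out of ten; of 108 pairs with a lower member in the gas phase, that member is still the lower in the conductor-like model of acetonitrile in 82, the other one in 2, and the call is too close in 24; this pair is one of the pairs counted for the class. If a pair is a new one of this class, no correction is applied: the difference in the gas phase is taken over in the conductor-like model of acetonitrile, and eight times out of ten that misses by 2.2 kcal/mol or less; the ranking is kept in 82 of 108 ranked pairs; for a single reaction energy the median shift is 2.0 kcal/mol: above a difference's 1.1 kcal/mol, yet under twice that; the counts compare one setting with the other and give no verdict on the continuum model. The rule, applied to this pair, misses by 2.5 kcal/mol, outside the 2.2 kcal/mol allowed; no ranking can be given in the gas phase; in the conductor-like model of acetonitrile the 3-pyridyl member is the lower.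

How often such an estimate holds was counted on some computed cases of the class; for further cases it may hold less often.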